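`CS[C:3](=[S:8])[O:4][CH2:5]/[CH:7]=[CH:6]/c1ccccn1`

A methylthio group and the thiocarbonyl sulfur S8 sit on C3 in `CS[C:3](=[S:8])[O:4][CH2:5]/[CH:7]=[CH:6]/c1ccccn1>>CS[C:3]([S:8][C@H:6](c1ccccn1)[CH:7]=[CH2:5])=[O:4]`. The third neighbour of C3 is O4, and O4 carries the methylene carbon C5. C5 is bonded to C7, and C7 is double-bonded to C6, which bears a pyridine ring through the ring carbon beside the nitrogen.

On the right of the arrow, S8 is bonded to C6, and the pyridine ring stays on C6. S8-C6 forms and O4-C5 breaks. C3-O4 rises to a double bond and S8-C3 drops to a single bond. C5-C7 rises to a double bond and C7-C6 drops to a single bond. The step drawn here, read from left to right, is a [3,3] rearrangement of an O-allylic thiono compound to the S-allylic thiolo compound, drawn as one step.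

The geometries of the reactant, the product and the saddle point between them were optimised at B3LYP-D3(BJ)/def2-SVP. At the saddle point the reacting atoms form a ring of six atoms, in a boat shape. Every other level named here is a single point on those same geometries. How high is the barrier at the level of the geometries, what do the other levels give for this saddle point, and how far does each stand from the opening figure?

Unless something else is named, barriers are counted from the reactant at its lowest located minimum and given in electronic energy, in the gas phase, at B3LYP-D3(BJ)/def2-SVP. The step carries a barrier of 24.7 kcal/mol above the reactant at its lowest located minimum, in electronic energy at B3LYP-D3(BJ)/def2-SVP in the gas phase.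

What do the single points give? Take them one family of levels after another. With the basis set changed, the calculation arrives at a barrier of 23.6 kcal/mol above the reactant at its lowest located minimum, in electronic energy at B3LYP-D3(BJ)/6-31G(d)//B3LYP-D3(BJ)/def2-SVP in the gas phase. Leaving the dispersion term out of that level brings a barrier of 27.5 kcal/mol above the reactant at its lowest located minimum, in electronic energy at B3LYP/6-31G(d)//B3LYP-D3(BJ)/def2-SVP in the gas phase. A second functional, on the basis set of the geometries, has a barrier of 28.6 kcal/mol above the reactant at its lowest located minimum, in electronic energy at PBE0-D3(BJ)/def2-SVP//B3LYP-D3(BJ)/def2-SVP in the gas phase. The third functional comes with two basis sets. One of them yields a barrier of 29.2 kcal/mol above the reactant at its lowest located minimum, in electronic energy at ωB97X-D/6-311+G(d,p)//B3LYP-D3(BJ)/def2-SVP in the gas phase. The other yields a barrier of 31.0 kcal/mol above the reactant at its lowest located minimum, in electronic energy at ωB97X-D/def2-TZVP//B3LYP-D3(BJ)/def2-SVP in the gas phase.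

Now the two ends of the step, the reactant and the product. The optimised minima carry a reaction energy that comes to -6.9 kcal/mol between the reactant and the product, each at its lowest located minimum, in electronic energy at B3LYP-D3(BJ)/def2-SVP in the gas phase. The second functional has a reaction energy that comes to -7.0 kcal/mol between the reactant and the product, each at its lowest located minimum, in electronic energy at PBE0-D3(BJ)/def2-SVP//B3LYP-D3(BJ)/def2-SVP in the gas phase. The third functional, with its last basis set, has a reaction energy that comes to -9.2 kcal/mol between the reactant and the product, each at its lowest located minimum, in electronic energy at ωB97X-D/def2-TZVP//B3LYP-D3(BJ)/def2-SVP in the gas phase.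

How far, then, does each single point stand from the barrier at the level of the geometries? Taking the levels in the same order, in electronic energy in the gas phase, the change from B3LYP-D3(BJ)/def2-SVP to B3LYP/6-31G(d)//B3LYP-D3(BJ)/def2-SVP raises the barrier, counted from the reactant at its lowest located minimum, by 2.8 kcal/mol. For the second functional, in electronic energy in the gas phase, the change from B3LYP-D3(BJ)/def2-SVP to PBE0-D3(BJ)/def2-SVP//B3LYP-D3(BJ)/def2-SVP raises the barrier, counted from the reactant at its lowest located minimum, by 3.9 kcal/mol. For the third functional, in electronic energy in the gas phase, the change from B3LYP-D3(BJ)/def2-SVP to ωB97X-D/6-311+G(d,p)//B3LYP-D3(BJ)/def2-SVP raises the barrier, counted from the reactant at its lowest located minimum, by 4.5 kcal/mol. With its other basis set, in electronic energy in the gas phase, the change from B3LYP-D3(BJ)/def2-SVP to ωB97X-D/def2-TZVP//B3LYP-D3(BJ)/def2-SVP raises the barrier, counted from the reactant at its lowest located minimum, by 6.3 kcal/mol.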